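Start with what is drawn, and keep your eye on the atoms that will react. In the diene `[CH2:2]=[CH:1]/[CH:5]=[CH:6]/Br` a bromine sits on the end carbon C6, and the other end, C2, is a bare methylene end. In `[CH2:8]=[C:7](Br)C(=O)OC` the carbon C7 carries both a bromine and the ester group, and its neighbour C8 is a bare methylene end.

So what can you do with these two molecules? Each diene end must bond to one dienophile carbon, and there are two ways to pair them. On the ortho paths C2-C8 and C6-C7 form, as on the exo ortho path, `Br/[CH:6]=[CH:5]/[CH:1]=[CH2:2].COC(=O)[C:7](Br)=[CH2:8]>>COC(=O)[C@@:7]1(Br)[C@H:6](Br)[CH:5]=[CH:1][CH2:2][CH2:8]1`. On the meta paths C2-C7 and C6-C8 form, as on the exo meta path, `Br/[CH:6]=[CH:5]/[CH:1]=[CH2:2].COC(=O)[C:7](Br)=[CH2:8]>>COC(=O)[C@:7]1(Br)[CH2:2][CH:1]=[CH:5][C@@H:6](Br)[CH2:8]1`. Each pairing comes in an exo and an endo form, giving four paths, and on all four the reacting atoms form a ring of six atoms, with the ester carbonyl group s-cis to the C7-C8 double bond. On every path C1-C5 rises to a double bond, while C2-C1, C5-C6 and C7-C8 drop to single bonds.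

What would you forecast from the structures alone? The forecaster reasoned that the ester group and the bromine on C7 would polarize the dienophile, with C8 as the terminus with the largest reactive coefficient. It reasoned that the bromine on C6 would donate weakly through its lone pairs and enrich the remote carbon C2. The ortho paths should match C2 with C8. The forecaster judged that the meta paths would force a mismatched pairing, and that they should lie higher. The forecaster argued that an endo ester group would gain extra overlap with the developing pi system. The forecaster expected that the barriers would rise from endo ortho through exo ortho and endo meta to exo meta.

The level is ωB97M-V/def2-TZVP//B3LYP-D3(BJ)/def2-SVP in the gas phase and the energies are given in electronic energy, unless something else is named; a barrier is counted from the separated molecules. On the four barriers: the blind forecast that the barriers would rise in the order the endo ortho path, the exo ortho path, the endo meta path and the exo meta path holds as far as the calculation tells them apart: in rising order of the barrier in electronic energy above the separated molecules at ωB97M-V/def2-TZVP//B3LYP-D3(BJ)/def2-SVP in the gas phase: the endo ortho path, 15.7 kcal/mol, and the exo ortho path, 15.8 kcal/mol, about the same; the endo meta path, 17.2 kcal/mol, and the exo meta path, 17.8 kcal/mol, about the same.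

How do the transition states look? By bond order is meant the Wiberg bond order in the IAO basis, at B3LYP-D3(BJ)/def2-SVP. Begin with exo ortho: C2-C8 at the transition state of the exo ortho path, 2.00 Å, is shorter than C6-C7, 2.65 Å. In terms of bond order, C2-C8 has made 49% of its change in bond order at the transition state of the exo ortho path, and C6-C7 has made 19% of its change in bond order. At the transition state of the exo ortho path, C2-C8 is further along than C6-C7.

Now the endo ortho path: C6-C7 at the transition state of the endo ortho path, 2.69 Å, is longer than C2-C8, 1.99 Å. Its bond orders tell you that C2-C8 has made 50% of its change in bond order at the transition state of the endo ortho path, and C6-C7 has made 19% of its change in bond order. C2-C8 is further along than C6-C7 at the transition state of the endo ortho path.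

And the other pairing? The optimised structure of exo meta has C2-C7 at 2.42 Å and C6-C8 at 2.11 Å at the transition state of the exo meta path. C2-C7 has made 27% of its change in bond order, and C6-C8 has made 43% of its change in bond order. Turn to endo meta: C6-C8 at the transition state of the endo meta path, 2.10 Å, is shorter than C2-C7, 2.43 Å. There, C2-C7 has made 26% of its change in bond order at the transition state of the endo meta path, and C6-C8 has made 44% of its change in bond order. C6-C8 is further along than C2-C7 at the transition state of the endo meta path. Over the whole set, the transition state is early in all four paths.

Where does that leave the two ortho barriers? The barrier in electronic energy above the separated molecules at ωB97M-V/def2-TZVP//B3LYP-D3(BJ)/def2-SVP in the gas phase of the endo ortho path and that of the exo ortho path lie 0.1 kcal/mol apart, which counts as about the same. The endo ortho path and the exo ortho path lie too close to name a winner.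

Now set the meta paths beside endo ortho. The barrier in electronic energy above the separated molecules at ωB97M-V/def2-TZVP//B3LYP-D3(BJ)/def2-SVP in the gas phase of the endo ortho path lies 1.5 kcal/mol below that of the endo meta path. For the other meta path, the barrier in electronic energy above the separated molecules at ωB97M-V/def2-TZVP//B3LYP-D3(BJ)/def2-SVP in the gas phase of the endo ortho path lies 2.1 kcal/mol below that of the exo meta path.

What about the reaction energies of the four paths? In rising order of the reaction energy in electronic energy between the separate, relaxed molecules of the two sides at ωB97M-V/def2-TZVP//B3LYP-D3(BJ)/def2-SVP in the gas phase: the exo meta path, -51.5 kcal/mol, and the endo ortho path, -51.1 kcal/mol, and the endo meta path, -50.7 kcal/mol, about the same; the exo ortho path, -49.3 kcal/mol.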